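What is the barrier of the step below, and how does its number depend on where the count starts and on the level used?

In `CC/[CH:2]=[CH:8]/[CH:3]=[CH2:5]`, C2 carries an ethyl group and the methylene carbon C5 ends the chain at its other side. In `C[C:6]([N+](=O)[O-])=[CH2:9]`, C6 carries a methyl group and a nitro group, and its neighbour C9 is a methylene end. The step joins the two: `CC/[CH:2]=[CH:8]/[CH:3]=[CH2:5].C[C:6]([N+](=O)[O-])=[CH2:9]>>CC[C@@H:2]1[CH:8]=[CH:3][CH2:5][C@:6](C)([N+](=O)[O-])[CH2:9]1`. C5-C6 and C2-C9 form as new bonds. C3-C8 rises to a double bond, while C5-C3, C8-C2 and C6-C9 drop to single bonds. The product carries a six-membered ring. As drawn, from left to right, this step is a Diels-Alder reaction.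

From the structures one would expect the nitro group to activate its molecule and bring the barrier below that of the unsubstituted parent reaction. The forecaster reasoned that the methyl group on C6 and the substituted chain end should push the barrier up a little. The forecaster argued that turning two pi bonds into two sigma bonds should make the step strongly exothermic. The new quaternary centre at C6 should give a part of that energy back.

The level is ωB97M-V/def2-TZVP//B3LYP-D3(BJ)/def2-SVP in the gas phase, the energies are given in electronic energy and a barrier is counted from the separated molecules, unless something else is named. The calculation gives the step a barrier that comes to 17.0 kcal/mol above the separated molecules, in electronic energy at ωB97M-V/def2-TZVP//B3LYP-D3(BJ)/def2-SVP in the gas phase. The blind forecast of 18.0 kcal/mol for the barrier in electronic energy above the separated molecules at ωB97M-V/def2-TZVP//B3LYP-D3(BJ)/def2-SVP in the gas phase turned out 1.0 kcal/mol too high, which counts as a hit.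

The count can also start from a second point, the complex that the two molecules form. From there the same saddle point shows a barrier that comes to 18.9 kcal/mol above the complex of the two partners, in electronic energy at ωB97M-V/def2-TZVP//B3LYP-D3(BJ)/def2-SVP in the gas phase. Counted from the complex of the two partners the barrier in electronic energy at B3LYP-D3(BJ)/def2-SVP in the gas phase is 3.2 kcal/mol higher than counted from the separated molecules. Keep basis-set superposition in mind: with a double-zeta basis, partners that sit close use each other's basis functions, so the complex and the saddle point both come out a few kcal/mol too low relative to the separated molecules.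

The next question is the level of theory. The barrier in electronic energy above the separated molecules in the gas phase, always with the saddle point and the minima on both sides as optimised at B3LYP-D3(BJ)/def2-SVP, comes to 10.3 kcal/mol at B3LYP-D3(BJ)/def2-SVP, 12.1 kcal/mol at M06-2X/6-31G(d), 14.4 kcal/mol at ωB97X-D/def2-SVP, 18.3 kcal/mol at ωB97X-D/def2-TZVP and 17.0 kcal/mol at ωB97M-V/def2-TZVP. Taking the first step along this series, from B3LYP-D3(BJ)/def2-SVP to M06-2X/6-31G(d)//B3LYP-D3(BJ)/def2-SVP the barrier, counted from the separated molecules, rises by 1.8 kcal/mol; both barriers are in electronic energy in the gas phase. Next in line, from B3LYP-D3(BJ)/def2-SVP to ωB97X-D/def2-SVP//B3LYP-D3(BJ)/def2-SVP the barrier, counted from the separated molecules, rises by 4.1 kcal/mol; both barriers are in electronic energy in the gas phase. Last among these shifts, from B3LYP-D3(BJ)/def2-SVP to ωB97X-D/def2-TZVP//B3LYP-D3(BJ)/def2-SVP the barrier, counted from the separated molecules, rises by 8.0 kcal/mol; both barriers are in electronic energy in the gas phase.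

Continuum media come at the end of this survey, with two models for each of two solvents. The barrier, counted from the separated molecules, moves by 0.3 kcal/mol on the way from the gas phase into a conductor-like polarizable continuum model of toluene, at B3LYP-D3(BJ)/def2-SVP, in electronic energy: the two values count as about the same, and the barrier, counted from the separated molecules, moves by 0.3 kcal/mol on the way from the gas phase into the SMD (solvation model based on density) continuum model of toluene, at B3LYP-D3(BJ)/def2-SVP, in electronic energy: the two values count as about the same. Turning to the other solvent, the barrier, counted from the separated molecules, moves by 0.8 kcal/mol on the way from the gas phase into a conductor-like polarizable continuum model of acetonitrile, at B3LYP-D3(BJ)/def2-SVP, in electronic energy: the two values count as about the same, and the barrier, counted from the separated molecules, moves by 0.7 kcal/mol on the way from the gas phase into the SMD (solvation model based on density) continuum model of acetonitrile, at B3LYP-D3(BJ)/def2-SVP, in electronic energy: the two values count as about the same.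

What remains is where the step leads. The path has a reaction energy of -44.9 kcal/mol between the minima at the two ends of the path, in electronic energy at ωB97M-V/def2-TZVP//B3LYP-D3(BJ)/def2-SVP in the gas phase. The calculation adds a reaction energy of -41.9 kcal/mol between the minima at the two ends of the path, in electronic energy at B3LYP-D3(BJ)/def2-SVP in the gas phase. The step shows a reaction energy of -48.1 kcal/mol between the separate, relaxed molecules of the two sides, in electronic energy at ωB97M-V/def2-TZVP//B3LYP-D3(BJ)/def2-SVP in the gas phase. The blind forecast of -40.0 kcal/mol for the reaction energy in electronic energy between the separate, relaxed molecules of the two sides at ωB97M-V/def2-TZVP//B3LYP-D3(BJ)/def2-SVP in the gas phase turned out 8.1 kcal/mol too high.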